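The first thought on seeing these structures would be of a single cyclic event in which one molecule comes apart into two. The reaction as drawn is `C=[CH:7]/[C:2](N)=[C:4](/C)[O:6]C>>C=[CH:7][O:6]C.C[C:4]#[C:2]N`. The reactant carries an amino group and a vinyl group on C2, where C7 is the vinyl carbon bonded to C2. C4 bears a methyl group and a methoxy oxygen, O6, and C2 and C4 are joined by a double bond. In the products O6 is bonded to C7, and C4 and C2 are joined by a triple bond. So C2-C7 and C4-O6 break, C7-O6 forms, and the four atoms C2, C4, O6 and C7 are the ones that take part.

The forecaster reasoned that an array of four centres would be unfavourable both in its geometry and in its orbitals. It expected the energy balance to count against the step as well, since a conjugated starting material would have to give an alkyne and a simple enol ether. The forecaster concluded that the step should be endothermic, and it judged that the transition state should therefore be late and resemble the products. It expected both breaking bonds to be stretched at that point. The forecaster assumed that C2-C7 would be a fairly strong bond between two unsaturated carbons, and it expected C4-O6 to be weaker and polar. It guessed a distance for each of the two. The forecaster reasoned that the four-centre array and the endothermic balance should add up to one barrier, and it guessed a figure for that.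

Take the carbon-carbon bond that breaks. The calculation starts from C2-C7 measuring 1.47 Å at the reactant end of the path. The optimised transition state then has C2-C7 measuring 1.61 Å at the transition state. The forecast of 2.10 Å for C2-C7 came out 0.49 Å too long.

The carbon-oxygen bond that breaks comes next, beginning from C4-O6 measuring 1.38 Å at the reactant end of the path. In the computed saddle structure there stands C4-O6 measuring 1.99 Å at the transition state. The forecast of 2.00 Å for C4-O6 came out 0.01 Å too long, which counts as a hit.

The new carbon-oxygen bond appears in that structure as C7-O6 measuring 1.54 Å, and the path closes on C7-O6 measuring 1.35 Å at the product end of the path.

Now the bonding. The charges are IAO charges and the bond orders are of Wiberg's kind, in the IAO basis, at B3LYP-D3(BJ)/def2-SVP. The three bonds that form or break stand as C7-O6 with a bond order of 0.73 at the transition state, C4-O6 with a bond order of 0.35 and C2-C7 with a bond order of 0.78. The two carbons of the future alkyne appear as C4-C2 with a bond order of 1.85.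

How far has each bond come? C7-O6 has made 66% of its change in bond order, and C4-O6 has made 65% of its change in bond order. For the carbon-carbon bond, C2-C7 has made 28% of its change in bond order. The three forming and breaking bonds have made 53% of their change in bond order on average, and the structure has a synchronicity of 0.76 at the transition state. The blind forecast that the transition state would be late does not hold: the saddle point is central.

The sequence along the path can now be stated. Along the path C7-O6 changes before C2-C7, and along the path C7-O6 and C4-O6 change together. The path has a single stage, with a single imaginary frequency of 456i cm-1. In that mode, C4-O6 makes up 64% of the stretching of the three forming and breaking bonds in the imaginary mode. The two remaining shares are these: C7-O6 makes up 25% of the stretching of the three forming and breaking bonds in the imaginary mode, and C2-C7 makes up 10% of the stretching of the three forming and breaking bonds in the imaginary mode.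

The charges at the two atoms of the new bond can be read in pairs. For C7 the pair is -0.14 e on C7 at the reactant end of the path and 0.07 e on C7 at the transition state. For O6 it is -0.36 e on O6 at the reactant end of the path and -0.34 e on O6 at the transition state.

What remains is the energy of the step. The level is M06-2X/def2-TZVP//B3LYP-D3(BJ)/def2-SVP in the gas phase and the energies are given in electronic energy, unless something else is named; a barrier is counted from the minimum at the reactant end of the path. Between the two ends the calculation places a 32.6 kcal/mol reaction energy in electronic energy between the minima at the two ends of the path at M06-2X/def2-TZVP//B3LYP-D3(BJ)/def2-SVP in the gas phase. The climb to the saddle point comes out as a 96.2 kcal/mol barrier in electronic energy above the minimum at the reactant end of the path at M06-2X/def2-TZVP//B3LYP-D3(BJ)/def2-SVP in the gas phase. The blind forecast of 55.0 kcal/mol for the barrier in electronic energy above the minimum at the reactant end of the path at M06-2X/def2-TZVP//B3LYP-D3(BJ)/def2-SVP in the gas phase came out 41.2 kcal/mol too low.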